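Five atoms make up the ring in which the bonds change at the saddle point of this step: `CC(=O)/[CH:8]=[N+:1](/C)[O-:9].c1ccc(C[C:7]#[CH:5])nc1>>CC(=O)[C@@H:8]1[N:1](C)[O:9][CH:5]=[C:7]1Cc1ccccn1`. Three of them, C8, N1 and O9, belong to the molecule with the charged nitrogen, and C7 and C5 are the two carbons of the triple bond. The step drawn here, read from left to right, is a 1,3-dipolar cycloaddition of a nitrone to an alkyne.

What must change in the drawing? Two bonds form: C8-C7 forms and O9-C5 forms. C8-N1 drops to a single bond, and C7-C5 is triple on the left and double on the right. The saddle point is s-trans: the oxygen of the carbonyl group on C8 lies on the side of its bond to C8 away from C8-N1.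

The saddle point and the minima on both sides were optimised at B3LYP-D3(BJ)/def2-SVP in the gas phase, and every other level here is a single point on those geometries. How high is the barrier at each level? And how much of its value belongs to the level that gave it?

Energies are given in electronic energy at B3LYP-D3(BJ)/def2-SVP in the gas phase and a barrier is counted from the separated molecules, unless something else is named. The optimisation itself provides the reference, a barrier of 6.5 kcal/mol at B3LYP-D3(BJ)/def2-SVP in the gas phase, in electronic energy, above the separated molecules. What do the other levels make of these same structures? The first single point brings a barrier of 16.4 kcal/mol at B3LYP/6-31G(d)//B3LYP-D3(BJ)/def2-SVP in the gas phase, in electronic energy, above the separated molecules. The second brings a barrier of 8.2 kcal/mol at M06-2X/6-31G(d)//B3LYP-D3(BJ)/def2-SVP in the gas phase, in electronic energy, above the separated molecules. The third comes to a barrier of 13.2 kcal/mol at M06-2X/def2-TZVP//B3LYP-D3(BJ)/def2-SVP in the gas phase, in electronic energy, above the separated molecules.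

Now the two ends of the path, in the same sequence of levels. The calculation starts from a reaction energy of -48.3 kcal/mol at B3LYP-D3(BJ)/def2-SVP in the gas phase, in electronic energy, between the separate, relaxed molecules of the two sides. Then comes a reaction energy of -41.0 kcal/mol at B3LYP/6-31G(d)//B3LYP-D3(BJ)/def2-SVP in the gas phase, in electronic energy, between the separate, relaxed molecules of the two sides. Next stands a reaction energy of -54.5 kcal/mol at M06-2X/6-31G(d)//B3LYP-D3(BJ)/def2-SVP in the gas phase, in electronic energy, between the separate, relaxed molecules of the two sides, and the sequence closes with a reaction energy of -46.9 kcal/mol at M06-2X/def2-TZVP//B3LYP-D3(BJ)/def2-SVP in the gas phase, in electronic energy, between the separate, relaxed molecules of the two sides.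

How far does each single-point barrier lie from the reference? For the first of the three, going from B3LYP-D3(BJ)/def2-SVP to B3LYP/6-31G(d)//B3LYP-D3(BJ)/def2-SVP, in electronic energy in the gas phase, raises the barrier, counted from the separated molecules, by 9.9 kcal/mol. The second single point is the next to ask about: going from B3LYP-D3(BJ)/def2-SVP to M06-2X/6-31G(d)//B3LYP-D3(BJ)/def2-SVP, in electronic energy in the gas phase, raises the barrier, counted from the separated molecules, by 1.7 kcal/mol. That leaves the third, and going from B3LYP-D3(BJ)/def2-SVP to M06-2X/def2-TZVP//B3LYP-D3(BJ)/def2-SVP, in electronic energy in the gas phase, raises the barrier, counted from the separated molecules, by 6.7 kcal/mol.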